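Let us begin with what the forecaster has on the board: the drawn structures, the list of bonds that change, the level, the medium and the question asked. It sees no computed energy and no computed distance.

We write the reaction out as drawn: `N1CCC(c2nc3cc(c(Cl)cc3n2CC(=O)NN/C(=N/CC[C@@]([NH2+:3]CCC)(OCC(F)(F)F)[O-:7])S)Cl)CC1.c1ccc[nH:10][c:4]1=[O:1]>>C(NN/C(S)=N/CC[C@@]([OH:7])([NH:3]CCC)OCC(F)(F)F)(=O)Cn1c2cc(Cl)c(cc2nc1C1CCNCC1)Cl.c1ccc[n:10][c:4]1[OH:1]`. The drawing shows a proton relay via 2-pyridone that turns a zwitterionic tetrahedral adduct into the neutral one.

We read the left side first. The substrate carries a plus charge on N3, which bears H3 and a propyl group, and a minus charge on O7. N3 and O7 stand on one carbon, which also holds the trifluoroethoxy group and a long chain. No atom of that chain appears in the list of bonds that change. In the pyridone, N10 bears H10, and O1 is the carbonyl oxygen on C4. On the right side, the former H10 sits on O7 and the former H3 sits on O1, while N3 and N10 have each given up their proton. Two bonds form, O7-H10 and H3-O1, and two break, N3-H3 and N10-H10, all in the same step.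

Now the forecaster's reasoning. The forecaster reasoned that separated charges so close together would be very unfavourable in the gas phase. It reasoned that the substrate should therefore sit in only a shallow basin. The forecaster pictured the pyridone bridging the two charged sites, with little reorganisation needed. The forecaster judged the barrier from that shallow basin and that ready arrangement. The forecaster expected H10 to move toward O7 because the alkoxide oxygen should be the strongest base present. O7-H10 should thus be fairly short at the saddle point. The forecaster reasoned that O1 should become basic only once the ring begins to take on pyridonate character. H3 should therefore stay mostly on N3 in the transition structure, and it should be drawn toward O1.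

We turn to the calculation. Behind the energies and structures stands the neural network potential OrbMol v2. Numbers mean gas-phase electronic energy, counted from the path's first minimum; at the reactant end the molecules lie together as one complex.

What does the energy of the step look like? Across the step the calculation places a -2.3 kcal/mol reaction energy, between the minima at either end, where the products lie together as one complex. And how high is the saddle point? The climb comes out as a barrier of 3.9 kcal/mol. The blind forecast of 3.0 kcal/mol for the barrier lies 0.9 kcal/mol under the calculated value. The barrier counts from a single conformer and arrangement of the partners, and a lower one may exist.

We look at the atoms around H10 now. On the pyridone side we have N10-H10 measuring 1.05 Å at the reactant end of the path and N10-H10 measuring 1.35 Å in the transition structure. On the oxygen side the optimised structures have O7-H10 measuring 0.99 Å at the product end of the path and O7-H10 measuring 1.15 Å in the transition state. The guess of 1.20 Å for O7-H10 is 0.05 Å longer than the calculated value.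

Next we want a second measure for the same atoms. The Wiberg bond orders come from GFN2-xTB. Around H10, the transition state carries a bond order of 0.50 for O7-H10 in the transition state beside a bond order of 0.37 for N10-H10. Within the pyridone ring system we read a bond order of 1.40 for O1-C4. At H3 we find a bond order of 0.72 for N3-H3 beside a bond order of 0.17 for H3-O1.

The lengths at H3 remain for the board. On the nitrogen side we have N3-H3 at 1.04 Å in the path's first minimum and N3-H3 measuring 1.09 Å in the transition structure. Setting the two bonds that break side by side, N3-H3 in the transition structure, 1.09 Å, is shorter than N10-H10, 1.35 Å. On the oxygen side the computed structures have H3-O1 at 1.00 Å at the product end of the path and H3-O1 measuring 1.53 Å at the saddle. The forecast of 1.45 Å for H3-O1 is 0.08 Å shorter than the calculated value. The potential was fitted to ωB97M-V with def2-TZVPD. The energy of the saddle point was lowered by three tenths of a kcal/mol, a correction fitted to DFT on like steps. Electronic energies hold no zero-point energy, and a hydrogen moves in this step.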